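Which bonds have to be made and broken in `N#CC[N:2]=[N+:1]=[N-:6].COC(=O)[CH:9]=[C:7](C)C>>COC(=O)[C@@H:9]1[N:6]=[N:1][N:2](CC#N)[C:7]1(C)C`?

N2-C7 forms and N6-C9 forms, in the same step. N2-N1 drops to a single bond, and C7-C9 drops to a single bond. N1-N6 is drawn double on both sides of the arrow. Every pair of atoms joined on the left stays joined on the right, so nothing comes apart as drawn.

Which atom of the azide meets which carbon? The azide carries its cyanomethyl group on N2, and N6 is its free end. N1 stands between them, with the positive formal charge on N1 and the negative one on N6. In the alkene, C7 carries two methyl groups, while C9 carries the ester group and one hydrogen. So the substituted nitrogen N2 joins the dimethyl carbon C7, and the free end N6 joins the ester-bearing carbon C9.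

What does that make of each atom? N2 starts with two neighbours and ends with three: N1, C7 and the methylene carbon. N6 starts with one neighbour and ends with two, N1 and C9. C7 and C9 each start with three neighbours and end with four, and C9 is a stereocentre in the product as drawn.

What is the product? N2, N1, N6, C9 and C7 make up a ring of five atoms, with the one double bond of that ring between N1 and N6. The formal charges of the azide are gone from the drawing. The cyano group and the ester group stay as they were, and no bond of theirs changes.

What lies between the two sides? The optimised saddle point has its reacting atoms in a ring of five atoms, with the ester carbonyl group s-cis to the reacting C7-C9 double bond. How high is it?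

Each number in a solvent rests on single points at the gas-phase geometries, in electronic energy at B3LYP-D3(BJ)/def2-SVP, and is set against the gas phase; the barrier is counted from the complex of the two partners; up to 0.5 kcal/mol counts as about the same. The calculation arrives at a barrier of 19.5 kcal/mol in the gas phase.

The conductor-like model lowers the barrier by 0.6 kcal/mol in acetonitrile and lowers it by 0.3 kcal/mol in toluene: the second counts as about the same as in the gas phase. SMD lowers the barrier by 0.8 kcal/mol in acetonitrile and lowers it by 0.4 kcal/mol in toluene: the second counts as about the same as in the gas phase. For each solvent the two continuum models, the conductor-like one and SMD, give barriers within 0.5 kcal/mol of each other.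

The charges are IAO charges. The labelled atoms are N1, N2 and N6 of the azide unit and C7 and C9 of the alkene unit: N2-C7 and N6-C9 are the new bonds at them, N2-N1 drops to a single bond, C7-C9 drops to a single bond, and N1-N6 is drawn double throughout. Signs aside, the labelled atoms bear 0.23 e less charge at the transition state than at the reactant end of the path. Take 100 steps computed alike whose labelled atoms bear over 0.10 e less charge, signs aside, at the transition state: acetonitrile in the conductor-like model lowers the barrier in 31 of them, leaves it about the same in 35 and raises it in 34; this step is among the 31 with the lower barrier; in SMD acetonitrile lowers this step's barrier.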